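When these two molecules join into a ring, which of the two new carbon-carbon bonds does the work at the saddle point?

The names come from the drawn structures: partner A is `[CH2-:2]/[N+:3](C)=[CH:8]\C#N`, which bears C2, N3 and C8, and partner B is `[CH2:4]=[C:7](C)C(C)=O`, which bears C4 and C7. In partner A a methylene end, C2, and a carbon with a cyano group, C8, flank the positively charged N3. In partner B the alkene runs from the unsubstituted C4 to C7, which holds a methyl and an acetyl group. The product is a five-membered ring, so the bond C2-C4 forms and the bond C8-C7 forms.

Which way do electrons flow between the partners? The frontier orbitals speak to this: the gap from the HOMO of partner A to the LUMO of partner B at B3LYP-D3(BJ)/def2-SVP, 3.7 eV, is smaller than the gap from the HOMO of partner B to the LUMO of partner A at B3LYP-D3(BJ)/def2-SVP, 5.4 eV. For what comes next, charges are IAO charges and bond orders are Wiberg bond orders in the IAO basis, at B3LYP-D3(BJ)/def2-SVP. In the endo transition state, with the acetyl carbonyl group s-cis to the reacting alkene, partner A has given up 0.14 e of charge at the transition state.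

How close have the carbon pairs come there? In the optimised structure C2-C4 at the transition state, 2.21 Å, is shorter than C8-C7, 2.90 Å.

How much bonding do those distances carry? The calculation finds that the bond order of C8-C7 at the transition state, 0.11, is smaller than that of C2-C4, 0.34. The alkene still keeps a bond order of 1.55 for C7-C4 at the transition state. Averaged over the pair, the two forming bonds have made 21% of their change in bond order on average, and this is an early transition state.

Does the unequal pair mean an intermediate between the two closures? As for the sequence, along the path C8-C7 lags behind C2-C4, and the path runs in two stages through a single transition state, with no minimum between them.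

How high is the climb, and where does the step end? As for the energies, barriers are counted from the complex of the two partners; unless something else is named they are given in electronic energy, in the gas phase, at ωB97M-V/def2-TZVP//B3LYP-D3(BJ)/def2-SVP. Reaching the saddle point takes a barrier of 5.4 kcal/mol in electronic energy above the complex of the two partners at ωB97M-V/def2-TZVP//B3LYP-D3(BJ)/def2-SVP in the gas phase. The ring closure ends with a reaction energy of -47.6 kcal/mol in electronic energy between the minima at the two ends of the path at ωB97M-V/def2-TZVP//B3LYP-D3(BJ)/def2-SVP in the gas phase.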